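The groups on the reacting atoms stand in the drawing of the step, `C[CH:5]([O:3]N)[CH2:4][OH:6]>>C[CH:5]([OH:6])[CH2:4][O:3]N`: C5 and C4 are directly bonded neighbours, C5 carrying the aminooxy group through O3 and C4 carrying the hydroxyl group through O6. In this step, as in every member of its class, two carbon-oxygen bonds form and two carbon-oxygen bonds break; the members are steps that start from one molecule, all from two public data sets and recomputed here. The sorting looks at the changing bonds and at which of them share an atom, at nothing beyond in the molecule; the members hold up to 9 non-hydrogen atoms. The reactant `C[CH:5]([CH2:4][OH:6])[O:3]N` is an open three-carbon chain, and this one molecule carries both oxygens that react. C5 is the middle carbon of that chain: beyond O3 it bears a methyl group and one hydrogen. C4 is the terminal methylene carbon, with two hydrogens beside O6. O3 is bonded to C5 and to the nitrogen of the amino group, and O6 bears one hydrogen. Among the reacting atoms, C5-O3 breaks and C4-O6 breaks; C5-O6 forms and C4-O3 forms. At the saddle point the reacting atoms C5, O3, C4 and O6 form a ring of four atoms. New in the product `C[CH:5]([OH:6])[CH2:4][O:3]N` are the two bonds just named: C5 now bears a hydroxyl group through O6, and C4 bears the aminooxy group through O3. One level throughout, B3LYP-D3(BJ)/def2-SVP, geometries and harmonic frequencies included; 298.15 K, an ideal gas at 1 atm; in this class one molecule passes through the saddle point; each barrier is taken from the minimum at the reactant end of the path. To reach a free energy of activation the electronic barrier is corrected for zero-point energy, for thermal enthalpy and, through minus the temperature times its change, for entropy. In free energy the barrier of this step reads 79.4 kcal/mol, in electronic energy 82.9 kcal/mol: they differ by the correction, -3.5 kcal/mol. -0.3 kcal/mol is the entropy term by itself: translation and nearly all rotation of the single molecule carry through to the saddle point unchanged. -3.5 kcal/mol is the median correction over 127 of the class's steps, and -4.9 kcal/mol to -2.6 kcal/mol holds four in five of them; the step told here lies inside that range. On a further step of the class take 3.5 kcal/mol off the electronic barrier and keep a margin of 1.4 kcal/mol: that held in at least four of five counted steps. For this step the median correction gives 79.4 kcal/mol, the computed barrier 79.4 kcal/mol: a gap of 0.0 kcal/mol, inside the margin.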